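Which bonds are made and broken in the step `O=c1o[cH:1][cH:9][cH:7][cH:8]1.CN(C)C(=O)[C:6]#[CH:4]>>CN(C)C(=O)[C:6]1=[CH:4][C@H:8]2C(=O)O[C@@H:1]1[CH:9]=[CH:7]2`, and what correction belongs to its reaction energy?

The bonds to make are C8-C4 and C1-C6; the drawing breaks none, and these two new bonds join two molecules into one. As drawn, from left to right, this step is a Diels-Alder reaction of a 2-pyrone with an alkyne.

On the left stands the pyrone `O=c1[cH:8][cH:7][cH:9][cH:1]o1`, a six-membered ring of five carbons and one oxygen, with a carbonyl group on the ring carbon beside that oxygen. Its partner is the alkyne `[CH:4]#[C:6]C(=O)N(C)C`. In the pyrone, C1 is the ring carbon bonded to the ring oxygen, C8 is the ring carbon bonded to the carbonyl carbon, and each bears one hydrogen. In the alkyne, C6 carries the dimethylamide group and C4 carries one hydrogen. C9-C1 drops to a single bond, C8-C7 drops to a single bond, and C7-C9 rises to a double bond. The C4-C6 triple bond becomes a double bond. On the right stands the one product `CN(C)C(=O)[C:6]1=[CH:4][C@@H:8]2[CH:7]=[CH:9][C@H:1]1OC2=O`, a bridged bicyclic lactone. C1 and C8 are its bridgeheads, and the drawing gives each a defined configuration. Three two-atom bridges link them: the carbonyl carbon with the ring oxygen, the pair C7 and C9, and the pair C4 and C6.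

Throughout this class two molecules become one; both reaction energies are differences between the separate, relaxed molecules of the two sides, product side less reactant side; everything here is at B3LYP-D3(BJ)/def2-SVP in the gas phase, the geometries and harmonic frequencies too. The correction of this step is +4.4 kcal/mol: its reaction energy is -38.9 kcal/mol in electronic energy and -34.5 kcal/mol with zero-point energy. Zero-point energy is what vibrations hold even at absolute zero; one molecule made from two has more vibrations than the two had together. Taking every class together, over 22,029 computed steps in which two molecules become one, none larger than 28 non-hydrogen atoms, the median of the corrections is +4.5 kcal/mol and four in five fall between +3.4 kcal/mol and +5.6 kcal/mol; for a similar step of a class not counted here: add 4.5 kcal/mol to its electronic reaction energy; margin 1.1 kcal/mol. That margin comes from the classes counted, most of them cycloadditions, and holds less often outside them. Set apart as this class, 389 counted steps show a median correction of +4.1 kcal/mol, with +3.7 kcal/mol to +4.6 kcal/mol for four in five; this step lies inside that range. The finer rule puts the reaction energy with zero-point energy of a further step of the class at its electronic reaction energy plus 4.1 kcal/mol, margin 0.5 kcal/mol (how far that range reaches from its median); it is the correction's spread that the margin measures: how accurate the reaction energy is at this level is another matter. On this step, by the count of molecules alone, -38.9 kcal/mol plus 4.5 kcal/mol gives -34.4 kcal/mol, 0.1 kcal/mol from the computed -34.5 kcal/mol: inside the count's margin of 1.1 kcal/mol. The class's rule on this step: -38.9 kcal/mol plus 4.1 kcal/mol gives -34.8 kcal/mol, 0.3 kcal/mol from the computed -34.5 kcal/mol, inside the class's margin of 0.5 kcal/mol; on this step the rule by the count of molecules is the closer of the two.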